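`O=C(O)O[C-:9]=[NH2+:1].[H][H]>>O=C(O)O[CH2:9][NH2:1]`

Is either hydrogen atom of the dihydrogen molecule most negative at the transition state of the three places?

As drawn, one partner is a carbonic acid half-ester whose ester oxygen holds a two-coordinate carbon with a formal negative charge, doubly bonded to a positively charged amino group; the other partner is dihydrogen. C9-Ha forms, C9-Hb forms and Ha-Hb breaks, and the product has a methylene group between oxygen and nitrogen.

For the carbon species and dihydrogen, where the path begins, the two partners lie side by side in one complex.

The IAO charges on the named atoms, at B3LYP-D3(BJ)/def2-SVP, in e, each at the reactant end of the path, at the transition state and at the product end: N1 -0.36, -0.42, -0.52; C9 0.00, 0.08, 0.06; Ha 0.03, 0.18, 0.14; Hb -0.04, -0.22, 0.14.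

Hb is one atom of the dihydrogen molecule and stands in the product as a hydrogen of the new methylene group; of the three places it is at the transition state that Hb is most negative: by 0.18 e against the reactant end of the path, by 0.36 e against the product end.

Ha is the partner of Hb in dihydrogen and ends on the same carbon, C9; among the named atoms Ha has become more positive by 0.15 e on the way to the transition state, more than any other.

Once more in the order reactant end of the path, transition state, product end, the bonds that change have these Wiberg orders (IAO basis, at B3LYP-D3(BJ)/def2-SVP): C9-Ha 0.01, 0.70, 0.94; C9-Hb 0.01, 0.52, 0.93; Ha-Hb 0.99, 0.23, 0.00; C9-N1 1.59, 1.32, 1.12.

Ha-Hb is the only bond of dihydrogen, and C9-Hb joins one of its atoms to the carbon between oxygen and nitrogen; of the bonds that form or break, Ha-Hb, which breaks, has come furthest at the transition state, 76% of its change in bond order, and C9-Hb, which forms, least, 56%.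

In the mode that belongs to the single imaginary frequency of 1263i cm-1 at the transition state, Ha-Hb has the largest share of the stretching of the three forming and breaking bonds: 73%.

Added up over the changing bonds that end at one atom, the Wiberg orders at the reactant end of the path, at the transition state and at the product end come to: Hb (C9-Hb and Ha-Hb): 1.00, 0.75, 0.93, lowest at the transition state; Ha (C9-Ha and Ha-Hb): 1.00, 0.93, 0.94, the same within 0.10 at all three.

Of every 100 named atoms, in the steps computed for this set as this one was, that have two or more changing bonds and are more negative at the transition state than at either end of the path, the sum of these bonds' orders is lowest at the transition state, by 0.10 or more against both ends, in 95, neither lowest nor highest by that much in 5, and highest in 0; Hb is one of the 95 with the lowest sum at the transition state.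

For the addition of dihydrogen across the single carbon C9, the calculation gives a barrier of 34.9 kcal/mol in electronic energy above the separated molecules at ωB97M-V/def2-TZVP//B3LYP-D3(BJ)/def2-SVP in the gas phase.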